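The question: when the two molecules of `C/[N:5]=[N+:9](\C)[N-:2]C(=O)C(F)(F)F.FC[C:6]#[CH:3]>>C[N:5]1[N:9](C)[N:2](C(=O)C(F)(F)F)[C:6](CF)=[CH:3]1` react, which bonds form, how high is the barrier, and what does the transition state look like?

The forecaster pictured N9 as the positive centre of a three-nitrogen chain, with the negative charge spread over the end nitrogens N2 and N5. As drawn, from left to right, this step is a 1,3-dipolar cycloaddition of an azimine to an alkyne. Partner A is `C/[N:5]=[N+:9](\C)[N-:2]C(=O)C(F)(F)F`, which bears N2, N5 and N9, and partner B is `[CH:3]#[C:6]CF`, which bears C3 and C6.

The drawing settles the connections. In partner A, N5 and N9 each bear a methyl group and N2 bears the trifluoroacetyl group. In partner B, C6 bears the fluoromethyl group and C3 bears only hydrogen. Two bonds form, N5-C3 and N2-C6, so a ring of five atoms closes. The chain N5, N9, N2 supplies three of its atoms, and C3 and C6 supply the other two. C3-C6 is drawn triple on the left and double on the right, and N5-N9 drops to a single bond.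

The forecaster reasoned that the trifluoroacetyl group would pull the lone pair of N2 into the carbonyl and leave N2 the weaker nucleophile of the two ends. It reasoned that N2 would also have to reach the internal carbon C6 with its fluoromethyl group. N5, with only a methyl group, should keep more of its negative charge available for attack on the bare terminal carbon C3. The forecaster concluded that the two forming bonds should be unequal. It expected N5-C3 to be the shorter distance at the transition state and N2-C6 to be noticeably longer.

The barrier was argued from the substituents and from the bonds traded. The forecaster reasoned that the trifluoroacetyl group should raise the barrier relative to an unsubstituted azimine. It expected the fluoromethyl group to lower the alkyne orbitals a little and so help the dipole. It argued that the exchange of pi bonding for two sigma bonds should fix the general height of the barrier. The forecaster judged that the strongly exothermic ring closure should give a central transition state with both new bonds still long.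

Now the calculation. In the optimised structures, the path runs in one stage, and the transition state has a single imaginary frequency of 381i cm-1. How long are the forming bonds at that point? The saddle point has an N5-C3 distance of 2.07 Å at the transition state. The forecast of 2.15 Å for N5-C3 was 0.08 Å too long, which counts as a hit. The other forming bond comes in with an N2-C6 distance of 2.22 Å. The forecast of 2.35 Å for N2-C6 was 0.13 Å too long, which counts as a hit. N2-C6 at the transition state, 2.22 Å, is longer than N5-C3, 2.07 Å. The closed ring has an N5-C3 distance of 1.41 Å at the product end of the path and an N2-C6 distance of 1.44 Å. Across the saddle point, of the stretching of the two forming bonds in the imaginary mode, N5-C3 makes up 52%.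

For the bonding itself, the bond orders are of Wiberg's kind, in the IAO basis and the charges are IAO charges, at B3LYP-D3(BJ)/def2-SVP. The new bonds show a bond order of 0.38 for N5-C3 at the transition state and a bond order of 0.27 for N2-C6. The old bonds of the two partners stand at a bond order of 1.34 for N5-N9, a bond order of 1.23 for N9-N2 and a bond order of 2.47 for C3-C6. How far have the new bonds come? N5-C3 stands at 34% of its change in bond order, and N2-C6 stands at 27% of its change in bond order. The two forming bonds have made 31% of their change in bond order on average. On the position of the saddle point along the path: the blind forecast that the transition state would be central does not hold: the saddle point is early.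

That leaves the energies. Energies are given in electronic energy at ωB97M-V/def2-TZVP//B3LYP-D3(BJ)/def2-SVP in the gas phase, unless something else is named, and a barrier is counted from the separated molecules. What do the frontier orbitals of the two molecules look like? Partner A has the HOMO of partner A at -7.0 eV at B3LYP-D3(BJ)/def2-SVP and the LUMO of partner A at -2.3 eV at B3LYP-D3(BJ)/def2-SVP. Partner B has the HOMO of partner B at -7.8 eV at B3LYP-D3(BJ)/def2-SVP and the LUMO of partner B at 0.1 eV at B3LYP-D3(BJ)/def2-SVP. The gap from the HOMO of partner A to the LUMO of partner B at B3LYP-D3(BJ)/def2-SVP, 7.1 eV, is larger than the gap from the HOMO of partner B to the LUMO of partner A at B3LYP-D3(BJ)/def2-SVP, 5.5 eV. Is charge passed from one molecule to the other? The saddle point carries a net charge of -0.01 e on partner A at the transition state and a net charge of 0.01 e on partner B at the transition state.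

For the whole step, the calculation arrives at a reaction energy in electronic energy between the separate, relaxed molecules of the two sides at ωB97M-V/def2-TZVP//B3LYP-D3(BJ)/def2-SVP in the gas phase that comes to -63.7 kcal/mol.

What does it cost to bring the two molecules into the shape of the saddle point? The electronic distortion energy of partner A at B3LYP-D3(BJ)/def2-SVP in the gas phase, 11.9 kcal/mol, is larger than that of partner B, 9.6 kcal/mol. Against that cost stands an electronic interaction energy of -17.3 kcal/mol between the two distorted partners at the transition state at B3LYP-D3(BJ)/def2-SVP in the gas phase. The 11.9 kcal/mol of electronic energy to distort partner A, the 9.6 kcal/mol of electronic energy to distort partner B and the electronic interaction energy of -17.3 kcal/mol between them add up to the barrier of 4.2 kcal/mol in electronic energy above the separated molecules at B3LYP-D3(BJ)/def2-SVP in the gas phase.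

The answer to the last part of the question is a barrier in electronic energy above the separated molecules at ωB97M-V/def2-TZVP//B3LYP-D3(BJ)/def2-SVP in the gas phase that comes to 10.7 kcal/mol. The blind forecast of 18.0 kcal/mol for the barrier in electronic energy above the separated molecules at ωB97M-V/def2-TZVP//B3LYP-D3(BJ)/def2-SVP in the gas phase was 7.3 kcal/mol too high.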